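`Clc1cccc([CH2:7][C:8][Cl:9])c1`

One bond to make, H7-C8, and one to break, H7-C7: that is the job in `Clc1cccc([CH2:7][C:8][Cl:9])c1>>Clc1cccc(/[CH:7]=[CH:8]\[Cl:9])c1`. The step drawn here, read from left to right, is a 1,2-shift of hydrogen in a singlet carbene.

Start with the molecule on the left, `[Cl:9][C:8][CH2:7]c1cccc(Cl)c1`. It is a benzene ring with two substituents, meta to each other: a chlorine on one ring carbon and a two-carbon side chain on another, with one ring carbon between them. Every bond that changes lies in that side chain. C7 is the side-chain carbon attached to the ring. It is a methylene carbon with four neighbours: the ring carbon, C8, H7 and a second hydrogen that has no label. C8 is the carbene carbon at the end of the chain. As drawn it has two neighbours, C7 and Cl9, and it bears no hydrogen. Neither carbon has a formal charge, and the molecule as a whole is neutral.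

The three atoms to watch are H7, C7 and C8, with H7 on C7 and C7 joined directly to C8. Nothing else is needed to connect them, and no second molecule takes part. The left and right sides of the arrow are isomers. The ring and its chlorine are drawn the same on both sides.

In the product, `[Cl:9]/[CH:8]=[CH:7]\c1cccc(Cl)c1`, H7-C8 is the new bond, H7-C7 is lost, and C7-C8 rises to a double bond. C8 now bears the former H7 and Cl9, and C7 bears the ring and the unnamed hydrogen. As drawn, the ring and Cl9 stand on the same side of that double bond, which makes the product a cis vinyl chloride.

Both barriers count from the reactant at its lowest located minimum, at B3LYP-D3(BJ)/def2-SVP, with geometries and harmonic frequencies of that level, as an ideal gas at 298.15 K and 1 atm; in this class one molecule passes through the saddle point. From electronic to Gibbs free energy a barrier adds three changes: zero-point energy, thermal enthalpy, and entropy times minus the temperature. The barrier goes from 9.9 kcal/mol in electronic energy to 9.0 kcal/mol in free energy: by -0.9 kcal/mol. Four in five of 117 counted reactions of the class show a correction from -2.6 kcal/mol to -0.8 kcal/mol, median -1.6 kcal/mol; here it lies inside that range. For a further reaction of the class: its electronic barrier less 1.6 kcal/mol, margin 1.0 kcal/mol: enough in at least four of five counted reactions. 9.9 kcal/mol less 1.6 kcal/mol leaves 8.3 kcal/mol; computed: 9.0 kcal/mol; the gap, 0.7 kcal/mol, lies inside the margin.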